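The forecaster could see the drawn structures, the list of bonds that change, the level and the medium, and it could see no number of the calculation. The reaction as drawn is `CC(C)[C:2]1=[CH:8][CH2:6][N:9]=[N:1][C@@H:3]1C>>CC(C)/[C:2]([CH:8]=[CH2:6])=[CH:3]\C.[N:9]#[N:1]`. The reactant holds a six-membered ring. Its members, in order, are C2, C8, C6, N9, N1 and C3, with a carbon-carbon double bond between C2 and C8 and a nitrogen-nitrogen double bond between N9 and N1. C2 bears the isopropyl group, C3 bears a methyl group, and C6 is a methylene. C6-N9 and C3-N1 break, and no new bond appears in the drawing. On the right-hand side, C6-C8 rises to a double bond, C2-C3 rises to a double bond, N1-N9 rises to a triple bond, and C8-C2 drops to a single bond. The two nitrogens leave as dinitrogen. The step drawn here, read from left to right, is a retro-Diels-Alder loss of dinitrogen from a 3,6-dihydropyridazine to a diene.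

The forecaster reasoned that the groups on the reacting atoms would matter mainly for the difference between the two breaking bonds. It expected C3, the more substituted carbon, to stabilize developing radical or partial positive character better than the unsubstituted C6. It expected C3-N1 to be the longer of the two bonds at the transition state, with C6-N9 somewhat shorter. The forecaster guessed a value for each of these two lengths, and it expected both bonds to lie beyond a normal single bond.

The forecaster thought the reaction very exergonic and favoured by entropy, since the nitrogen triple bond would be extremely stable and a neutral gas would be released. It reasoned that the transition state should therefore look more like the reactant than the products, which would make it early. The forecaster expected a barrier typical of a ring of this kind that loses dinitrogen under gentle heating. It thought the alkyl groups would lower that barrier slightly. It guessed one figure for that barrier.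

Now the calculation. The path runs in one stage. The optimised saddle structure comes with a single imaginary frequency of 529i cm-1. The opening question concerns the two breaking bonds and their lengths. At the methylene end the calculation has C6-N9 measuring 1.50 Å at the reactant end of the path, and then C6-N9 measuring 1.81 Å at the transition state. The forecast of 2.10 Å for C6-N9 is 0.29 Å longer than the calculated value. At the methyl-bearing end the optimised geometries have C3-N1 measuring 1.52 Å at the reactant end of the path, and then C3-N1 measuring 1.85 Å at the transition state. The forecast of 2.28 Å for C3-N1 is 0.43 Å longer than the calculated value. C6-N9 at the transition state, 1.81 Å, is shorter than C3-N1, 1.85 Å.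

Lengths are one measure, and the electrons offer another. By bond order is meant the Wiberg bond order in the IAO basis, by charge the IAO charge, at B3LYP-D3(BJ)/def2-SVP. The two carbon-nitrogen bonds that break carry a bond order of 0.60 for C6-N9 at the transition state and a bond order of 0.56 for C3-N1. The carbon frame of the coming diene carries a bond order of 1.28 for C6-C8, a bond order of 1.25 for C2-C3 and a bond order of 1.55 for C8-C2. The nitrogen pair carries a bond order of 2.34 for N1-N9.

The motion of the saddle point can be read in the same way. C6-N9 makes up 54% of the stretching of the two breaking bonds in the imaginary mode, and C3-N1 makes up 46% of the stretching of the two breaking bonds in the imaginary mode. Along the path C3-N1 and C6-N9 change together. At the transition state, C3-N1 and C6-N9 are about equally far along, with a synchronicity of 0.96 at the transition state. C6-N9 stands at 36% of its change in bond order at the transition state, and C3-N1 stands at 39% of its change in bond order. The two breaking bonds have made 38% of their change in bond order on average. The blind forecast that the transition state would be early holds: the transition state is early.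

The energies remain. The level is B3LYP-D3(BJ)/def2-TZVP//B3LYP-D3(BJ)/def2-SVP in the gas phase and the energies are given in free energy (harmonic, 1 M), unless something else is named; a barrier is counted from the minimum at the reactant end of the path. For the overall change the calculation arrives at a reaction energy in free energy (harmonic, 1 M) between the minima at the two ends of the path at B3LYP-D3(BJ)/def2-TZVP//B3LYP-D3(BJ)/def2-SVP in the gas phase that comes to -45.4 kcal/mol. The climb comes out as a 5.1 kcal/mol barrier in free energy (harmonic, 1 M) above the minimum at the reactant end of the path at B3LYP-D3(BJ)/def2-TZVP//B3LYP-D3(BJ)/def2-SVP in the gas phase. The blind forecast of 24.0 kcal/mol for the barrier in free energy (harmonic, 1 M) above the minimum at the reactant end of the path at B3LYP-D3(BJ)/def2-TZVP//B3LYP-D3(BJ)/def2-SVP in the gas phase lies 18.9 kcal/mol over the calculated value.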